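Notes to self, starting with what the two paths share: the same two molecules, `C[C:2]#[N+:3][CH2-:6]` and `C[C:4](C)=[CH:1]C1OCCO1`. On one side, C2 carries a methyl group and a triple bond to N3, N3 has the formal plus charge, and the methylene carbon C6 on N3 has the formal minus charge. On the other side, C4 carries two methyl groups and a double bond to C1, and C1 carries one hydrogen and the ring with two oxygens. That oxygen ring stays untouched in both products. Each path pairs C2 with one carbon of the double bond and C6 with the other, so a new ring closes through N3.

The fork is in the pairing. The methyl-bearing carbon at substituted carbon path is `C[C:2]#[N+:3][CH2-:6].C[C:4](C)=[CH:1]C1OCCO1>>C[C:2]1=[N:3][CH2:6][C@H:1](C2OCCO2)[C:4]1(C)C`. Here C2-C4 forms and C6-C1 forms. The methyl-bearing carbon at unsubstituted carbon path is `C[C:2]#[N+:3][CH2-:6].C[C:4](C)=[CH:1]C1OCCO1>>C[C:2]1=[N:3][CH2:6][C:4](C)(C)[C@@H:1]1C1OCCO1`, with C2-C1 and C6-C4 as its new bonds. In this path's name, here and below, "unsubstituted" means only less substituted, since C1 does carry the oxygen ring. In each product, C4-C1 drops to a single bond and C2-N3 drops to a double bond.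

Open questions, to take one at a time. How long are the new bonds at each transition state? How high is each barrier, and can a path be named from the gap? Do the two new bonds of a path differ in progress? How do the charges on the reacting atoms compare across the two paths?

Lengths come up straight away: C6-C1 at the transition state of the methyl-bearing carbon at substituted carbon path, 2.52 Å, is longer than C2-C4, 2.42 Å. For the rival pairing, C6-C4 at the transition state of the methyl-bearing carbon at unsubstituted carbon path, 2.55 Å, is longer than C2-C1, 2.40 Å.

On to the energies. Unless something else is named, an energy here is an electronic energy at ωB97M-V/def2-TZVP on geometries from B3LYP-D3(BJ)/def2-SVP in the gas phase and a barrier is counted from the separated molecules. Setting the two paths side by side, the barrier in electronic energy above the separated molecules at ωB97M-V/def2-TZVP//B3LYP-D3(BJ)/def2-SVP in the gas phase on the methyl-bearing carbon at substituted carbon path, 6.6 kcal/mol, and that on the methyl-bearing carbon at unsubstituted carbon path, 7.1 kcal/mol, are about the same.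

What is the size of the gap between them? The barrier in electronic energy above the separated molecules at ωB97M-V/def2-TZVP//B3LYP-D3(BJ)/def2-SVP in the gas phase of the methyl-bearing carbon at unsubstituted carbon path and that of the methyl-bearing carbon at substituted carbon path lie 0.5 kcal/mol apart, which counts as about the same. For the verdict, the methyl-bearing carbon at substituted carbon path and the methyl-bearing carbon at unsubstituted carbon path lie too close to name a winner.

And where do the two paths end? The reaction energy in electronic energy between the separate, relaxed molecules of the two sides at ωB97M-V/def2-TZVP//B3LYP-D3(BJ)/def2-SVP in the gas phase on the methyl-bearing carbon at substituted carbon path, -79.5 kcal/mol, and that on the methyl-bearing carbon at unsubstituted carbon path, -78.9 kcal/mol, are about the same.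

Now the transition states themselves, and a note on terms before going on: bond orders are Wiberg bond orders in the IAO basis and charges are IAO charges, at B3LYP-D3(BJ)/def2-SVP. Which new bond has come further on each path? At the transition state of the methyl-bearing carbon at substituted carbon path, C2-C4 and C6-C1 are about equally far along. Likewise, C6-C4 and C2-C1 are about equally far along at the transition state of the methyl-bearing carbon at unsubstituted carbon path. And where does the saddle point sit along the path? The transition state is early in both paths.

Charges next, beginning with the carbon that carries the methyl group: the charge on C2 at the transition state of the methyl-bearing carbon at unsubstituted carbon path, 0.09 e, is more positive than that at the transition state of the methyl-bearing carbon at substituted carbon path, 0.04 e. At the methylene end of that molecule, the charge on C6 at the transition state of the methyl-bearing carbon at substituted carbon path, -0.23 e, is more positive than that at the transition state of the methyl-bearing carbon at unsubstituted carbon path, -0.28 e. On the two carbons of the double bond, the calculation has a charge of 0.04 e on C4 at the transition state of the methyl-bearing carbon at substituted carbon path and a charge of -0.21 e on C1. The rival saddle point carries a charge of 0.01 e on C4 at the transition state of the methyl-bearing carbon at unsubstituted carbon path and a charge of -0.19 e on C1.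

One pair of barriers still belongs in these notes, for reading beside the pair above: the barrier in electronic energy above the separated molecules at B3LYP-D3(BJ)/def2-SVP in the gas phase on the methyl-bearing carbon at substituted carbon path, 3.2 kcal/mol, and that on the methyl-bearing carbon at unsubstituted carbon path, 2.5 kcal/mol, are about the same.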